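The bonds to look at in `C1CCC([C:6]2=[CH:3][C:10](=[O:4])[C:5](=[O:2])[O:8]2)C1>>C1CCC([C:6]([CH:3]=[C:10]=[O:4])=[O:8])C1.[C-:5]#[O+:2]` are O8-C5 and C5-C10: both break, and no new bond forms. The step drawn here, read from left to right, is a loss of carbon monoxide from a furan-2,3-dione to an alpha-oxoketene. The reactant `[O:4]=[C:10]1[CH:3]=[C:6](C2CCCC2)[O:8][C:5]1=[O:2]` is a five-membered ring of O8, C6, C3, C10 and C5, in which C5 and C10 are neighbouring carbonyl carbons, C5 bearing O2 and C10 bearing O4. C5 is bonded to the ring oxygen O8. C6, the other ring neighbour of O8, carries a cyclopentyl group, and C3 carries one hydrogen. C5 leaves with O2 as carbon monoxide, `[C-:5]#[O+:2]`, and C5-O2, drawn double in the reactant, is drawn triple there, with a formal plus on oxygen and a formal minus on carbon. The other product, `[O:4]=[C:10]=[CH:3][C:6](=[O:8])C1CCCC1`, is an open chain. O8-C6 rises to a double bond, and C6 is now a ketone carbon. C3-C6 drops to a single bond. C10-C3 rises to a double bond, and C10, now joined to C3 and O4 alone, is the ketene carbon. Every barrier here is an electronic energy at B3LYP-D3(BJ)/def2-SVP; as its zero a barrier has the reactant at its lowest located minimum; the structures are the gas-phase ones throughout, and a solvent model is laid on them in single-point calculations. In the gas phase this step's barrier is 28.0 kcal/mol; in a conductor-like polarizable continuum model of toluene it is 29.7 kcal/mol; the shift with the change of medium is +1.7 kcal/mol. Across the 368 steps counted in this class, the shift of the barrier has +1.7 kcal/mol as its median and +0.9 kcal/mol to +2.0 kcal/mol as the span of eight in ten; this step, itself counted, lies within that span. If a further step of this class is in question, to get the barrier in the conductor-like model of toluene, add 1.7 kcal/mol to the one in the gas phase, the margin being 0.8 kcal/mol (so far does the span reach from its median); what the margin covers is the shift's spread among the counted steps, not a model's error. For the step at hand, 28.0 kcal/mol plus 1.7 kcal/mol gives 29.7 kcal/mol, the very value computed in the conductor-like model of toluene, to the tenth; without the 1.7 kcal/mol of the rule the gap is 1.7 kcal/mol.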